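`C[N:1]=[N+:7]=[N-:3].c1coc(C[C:8]#[CH:4])n1`

The two partners can be read from their drawings. In the azide, N1 carries a methyl group, N7 is the central nitrogen with the formal positive charge, and N3 is the terminal nitrogen with the formal negative charge and no substituent. In the alkyne, C4 is the terminal carbon and bears a hydrogen, while C8 bears a methylene group, and that methylene links the triple bond to a five-membered ring holding one oxygen and one nitrogen. The methylene is attached to the ring carbon that stands between those two heteroatoms. So the triple bond has two different ends, and the azide has two different ends as well: a nitrogen with a methyl group and a nitrogen with none. The reaction as drawn is `C[N:1]=[N+:7]=[N-:3].c1coc(C[C:8]#[CH:4])n1>>C[n:1]1[n:7][n:3][cH:4][c:8]1Cc1ncco1`.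

The step drawn here, read from left to right, is a 1,3-dipolar cycloaddition of an azide to an alkyne. Two bonds form in it, N1-C8 and N3-C4. They join the ends of the azide to the ends of the alkyne, and a ring closes through N1, N7, N3, C4 and C8. The methyl group then stands on N1 of that ring and the methylene on the neighbouring C8, while C4 keeps its hydrogen. C8-C4 is triple in the alkyne and part of the new ring in the product. The ring on the methylene carries none of the atoms drawn as reacting. The drawing gives no energy and no place for the transition state on the path; those come from the calculation.

Here the level is B3LYP-D3(BJ)/def2-SVP in the gas phase, energies are told in electronic energy and a barrier is measured from the complex of the two partners, save where something else is named. The bond orders are of Wiberg's kind, in the IAO basis. The distances to watch are those between N1 and C8 and between N3 and C4. 1% into the stretch of the path in which the bonds change, the electronic energy at B3LYP-D3(BJ)/def2-SVP in the gas phase stands at 11.0 kcal/mol above the complex of the two partners; N1-C8 is 2.49 Å long (bond order 0.07), N3-C4 is 2.50 Å long (0.07).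

Where does the transition state lie? The transition state is reached at 30% of the stretch of the path in which the bonds change. And how high does it stand? The calculation finds a barrier that comes to 18.5 kcal/mol in electronic energy above the complex of the two partners at B3LYP-D3(BJ)/def2-SVP in the gas phase. Beside that figure stands a barrier that comes to 23.1 kcal/mol in electronic energy above the complex of the two partners at ωB97M-V/def2-TZVP//B3LYP-D3(BJ)/def2-SVP in the gas phase.

Judged by the two forming bonds, is this transition state early or late? Early or late is judged here by the bond orders: on average the two forming bonds have come 22% of their way at the transition state (early under 40%, late over 60%), which makes it early; the place on the way, in per cent of the stretch, is a second measure. The path has a single stage.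

Further on the path, the atoms to look at are N1 and N3, each with its carbon partner, C8 and C4. 96% into the stretch of the path in which the bonds change, the electronic energy at B3LYP-D3(BJ)/def2-SVP in the gas phase stands at 56.8 kcal/mol below the complex of the two partners; N1-C8 is 1.50 Å long (bond order 1.14), N3-C4 is 1.41 Å long (1.27). From the point at 96% of that stretch the energy has 13.8 kcal/mol yet to fall to the minimum at the product end of the path. The calculation gives a reaction energy of -70.6 kcal/mol in electronic energy between the minima at the two ends of the path at B3LYP-D3(BJ)/def2-SVP in the gas phase.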